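`CC(C)C[N+:5]([BH3-:4])=[CH2:2]>>CC(C)C[N:5]([BH2:4])[CH3:2]`

`COc1ccc([N+:5]([BH3-:4])=[CH2:2])cc1>>COc1ccc([N:5]([BH2:4])[CH3:2])cc1`

Read from left to right, both reactions drawn here are of one class: each is a hydride shift from boron to carbon in the Lewis adduct of a borane and an imine.

Same in both: a chain of three heavy atoms, with B4 bonded to N5 and N5 double-bonded to C2, a methylene end. N5 carries the formal plus charge. B4 holds three hydrogens, H4 among them, and carries the formal minus charge. In the isobutyl member and the 4-methoxyphenyl member alike, the H4-C2 bond forms and the B4-H4 bond breaks, and C2-N5 drops to a single bond, all in the same step.

The one change is the group on N5. In the isobutyl member, that group is a branched saturated chain, attached to N5 through its methylene carbon. In the 4-methoxyphenyl member, it is a benzene ring attached to N5 through a ring carbon, with a methoxy group on the ring carbon para to that one. Either way, the group stands directly on the atom that links B4 and C2, and N5 is also the atom that gives up its double bond.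

Both products are neutral aminoboranes with no formal charges. N5 bears its unchanged group, a methyl group made from C2 and the former H4, and B4, which keeps two hydrogens.

At 1.0 kcal/mol or less a gap counts as too close to call; one set of geometries, from B3LYP-D3(BJ)/def2-SVP, serves both kinds of energy, and the harmonic frequencies come from there too; both members' barriers are counted from the reactant at its lowest located minimum; every barrier below is computed at B3LYP-D3(BJ)/def2-SVP in the gas phase; a free energy here means 298.15 K and an ideal gas at 1 atm for every molecule.

For the isobutyl member the barrier in electronic energy is 30.2 kcal/mol, for the 4-methoxyphenyl member it is 28.0 kcal/mol, a gap of 2.2 kcal/mol with the 4-methoxyphenyl member as the lower.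

In free energy, the isobutyl member has a barrier of 28.8 kcal/mol and the 4-methoxyphenyl member one of 26.5 kcal/mol; between the two lies a gap of 2.3 kcal/mol, the 4-methoxyphenyl member being the lower.

Going from electronic energy to free energy, the barrier of the isobutyl member moves by -1.4 kcal/mol, that of the 4-methoxyphenyl member by -1.5 kcal/mol; the gap between the two, counted as the 4-methoxyphenyl member's barrier less the isobutyl member's, changes from -2.2 kcal/mol to -2.3 kcal/mol, by 0.1 kcal/mol.

Over 130 counted pairs, made of 95 reactions of this class, a barrier's move has a median size of 0.8 kcal/mol, a gap's move one of 0.6 kcal/mol, and eight of ten gaps move by no more than 1.3 kcal/mol; the order that is called in electronic energy, in 83 pairs, stands in free energy in 74, is turned round in none and is too close to call in 9; this pair is among those counted.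

Where a further pair of the class comes in, the gap in free energy is usually found within 1.3 kcal/mol of the gap in electronic energy; a barrier by itself moves by 0.8 kcal/mol in the median, more than a gap (0.6 kcal/mol) but less than twice as far; these numbers leave aside how near the harmonic treatment comes to the truth.

This pair's own move of the gap, 0.1 kcal/mol, lies within the 1.3 kcal/mol that covers eight cases of ten; the pair's order holds: the 4-methoxyphenyl member has the lower barrier in electronic energy and in free energy.

How often such an estimate holds was counted on some computed cases of the class; for further cases it may hold less often.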